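What could the forecaster see? It saw the structures, the bonds that change, the level and the medium. It saw no number of the calculation. So I start where it started, with the drawing.

The step as drawn: `C/[C:8]([CH3:3])=[C:2](\c1ccccn1)[CH:9]=[O:4]>>C[C:8](=[CH2:3])/[C:2](c1ccccn1)=[CH:9]\[OH:4]`

I read the atoms in order. H3 sits on C3, a methyl carbon. C3 hangs on C8, and C8 also bears a second methyl group. C8 is double-bonded to C2. C2 carries a pyridine ring and C9, the aldehyde carbon. C9 is double-bonded to O4. The chain therefore runs C3, C8, C2, C9, O4, so the hydrogen moves from one end of that chain to the other. H3-C3 breaks and H3-O4 forms. In the drawing, C3-C8 rises to a double bond and C8-C2 drops to a single bond. Likewise, C2-C9 rises to a double bond and C9-O4 drops to a single bond.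

As drawn, from left to right, this step is a [1,5] sigmatropic shift of hydrogen from a methyl group, cis to the carbonyl group, to the oxygen of an enone or enal, giving a dienol.

Now the forecast, reasoned from that drawing alone. The forecaster reasoned, mistakenly, that the hydrogen left an unactivated methyl carbon, when C3 is in fact allylic. On that premise, it thought that this carbon-hydrogen bond was strong. The bond would have to stretch considerably before the oxygen could take over, and that cost should feed into the barrier. The forecaster judged that an enol was less stable than its aldehyde tautomer. The step should therefore end uphill. The forecaster inferred that an uphill shift would put its transition state toward the product side. The breaking bond would then be stretched well past its normal length, and the forming oxygen-hydrogen bond would already be fairly short. The forecaster concluded with a barrier, a distance for each of these two bonds, and a late transition state.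

I turn to the calculation and take one item at a time. The structure at the top of the path is a saddle point with a single imaginary frequency of 1691i cm-1. I begin with the bond that breaks. The computed path has H3-C3 at 1.10 Å at the reactant end of the path and H3-C3 at 1.38 Å at the transition state. The forecast of 1.48 Å for H3-C3 is 0.10 Å longer than the calculated value and counts as a hit.

On the oxygen side I find H3-O4 at 1.25 Å. The forecast of 1.20 Å for H3-O4 is 0.05 Å shorter than the calculated value and counts as a hit. I also note H3-O4 at 0.97 Å at the product end of the path.

What moves in the mode itself? Of the stretching of the two forming and breaking bonds in the imaginary mode, H3-O4 makes up 53%.

Distances alone leave me short of an answer on how far each bond has come, so I need a second measure. For what comes next, the bond orders are of Wiberg's kind, in the IAO basis and the charges are IAO charges, at B3LYP-D3(BJ)/def2-SVP. On the hydrogen I read an H3-C3 bond order of 0.44 at the transition state and an H3-O4 bond order of 0.41. Along the carbon end of the chain I read a C3-C8 bond order of 1.38 and a C8-C2 bond order of 1.31. Toward the oxygen I read a C2-C9 bond order of 1.33 and a C9-O4 bond order of 1.47.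

Charges come next, each atom set beside itself. For the moving atom I have a charge of 0.16 e on H3 at the reactant end of the path and a charge of 0.26 e on H3 at the transition state. For the carbon it leaves I have a charge of -0.39 e on C3 at the reactant end of the path and a charge of -0.45 e on C3 at the transition state. For the oxygen that receives it I have a charge of -0.40 e on O4 at the reactant end of the path and a charge of -0.40 e on O4 at the transition state.

Now I can ask where the transition state stands. H3-C3 has covered 54% of the way to its product bond order. H3-O4 has covered 50% of the way to its product bond order. On average the two forming and breaking bonds stand at 52% of their change in bond order. The blind forecast that the transition state would be late does not hold: the transition state is central. At the transition state, H3-C3 and H3-O4 are about equally far along. The path runs in one stage.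

That leaves the energy, and I settle the terms here. The setting, unless another is named: free energy (low modes after Grimme, 1 atm), ωB97X-D/def2-SVP//B3LYP-D3(BJ)/def2-SVP, the gas phase, with a barrier measured from the reactant at its lowest located minimum. I take the two ends of the step to begin with, and they are separated by a reaction energy of 7.5 kcal/mol in free energy (low modes after Grimme, 1 atm) between the reactant and the product, each at its lowest located minimum at ωB97X-D/def2-SVP//B3LYP-D3(BJ)/def2-SVP in the gas phase. The climb itself comes out as a 24.0 kcal/mol barrier in free energy (low modes after Grimme, 1 atm) above the reactant at its lowest located minimum at ωB97X-D/def2-SVP//B3LYP-D3(BJ)/def2-SVP in the gas phase. The blind forecast of 36.0 kcal/mol for the barrier in free energy (low modes after Grimme, 1 atm) above the reactant at its lowest located minimum at ωB97X-D/def2-SVP//B3LYP-D3(BJ)/def2-SVP in the gas phase lies 12.0 kcal/mol over the calculated value.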